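Notes to self on the ring contraction of `C[C:4]1=[N:6]N[C:9](=O)[NH:7]C1`. The bonds change in a ring of four atoms: C4, N6, C9 and N7. With labels the reactant is `C[C:4]1=[N:6]N[C:9](=O)[NH:7]C1`, a six-membered ring. In it C4 is double-bonded to N6, N6 is joined through the neighbouring ring nitrogen to the carbonyl carbon C9, C9 is bonded to N7, and N7 goes back to C4 through a methylene group. C4 also carries the methyl group.

The product is `C[C@:4]1([N:6]2N[C:9]2=O)C[NH:7]1`. Here there are two three-membered rings joined by C4-N6. One holds C4, the methylene carbon and N7. The other holds N6, its nitrogen neighbour and C9, with the carbonyl oxygen still on C9.

Reading the bond changes off the two drawings: N7-C4 forms, C9-N6 forms, N7-C9 breaks. C4-N6 drops to a single bond. So N7 leaves the carbonyl carbon and ends up on C4, while C9 takes N6 in exchange.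

Questions to carry along the path. How high is the top? Where in the course of the bond changes does the transition state lie? Do the loss of N7-C9 and the closing of C9-N6 go together or one after the other? How far has each of the three bonds come at the top, and how far on the product side?

Two conventions, so I do not trip over them when rereading. For the energies, barriers are counted from the minimum at the reactant end of the path; unless something else is named they are given in electronic energy, in the gas phase, at B3LYP-D3(BJ)/def2-SVP. For the bonds, by bond order is meant the Wiberg bond order in the IAO basis, by charge the IAO charge.

On the location of the top, the calculation gives that the transition state comes at 48% of the stretch of the path in which the bonds change. What to look at there is C9, which sits between the nitrogen it is giving up and the one it is taking on, and N7, which is reaching for C4. The calculation gives the following at that spot: 48% into the stretch of the path in which the bonds change, the electronic energy at B3LYP-D3(BJ)/def2-SVP in the gas phase stands at 107.8 kcal/mol above the minimum at the reactant end of the path; N7-C4 is 1.52 Å long (bond order 0.79), C9-N6 is 1.75 Å long (0.48), N7-C9 is 1.71 Å long (0.59).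

The height of the climb comes out as a barrier of 107.8 kcal/mol in electronic energy above the minimum at the reactant end of the path at B3LYP-D3(BJ)/def2-SVP in the gas phase. On the same geometries the calculation gives a barrier of 99.8 kcal/mol in electronic energy above the minimum at the reactant end of the path at ωB97M-V/def2-TZVP//B3LYP-D3(BJ)/def2-SVP in the gas phase.

Next look on the product side of the top. The things to check are whether C9 still holds on to N7, and what the two small rings look like. According to the calculation, 75% into the stretch of the path in which the bonds change, the electronic energy at B3LYP-D3(BJ)/def2-SVP in the gas phase stands at 99.0 kcal/mol above the minimum at the reactant end of the path; N7-C4 is 1.46 Å long (bond order 0.92), C9-N6 is 1.51 Å long (0.81), N7-C9 is 1.98 Å long (0.27).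

That leaves the question of sequence at the carbonyl carbon, and the calculation gives that along the path N7-C9 and C9-N6 change together.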